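`C[CH2:1][C:5](C)(C)[NH:3]/[CH:2]=[CH:7]/N`

Notes on this ethyl shift, for later. C5 is a carbon with no hydrogen on it: it carries two methyl groups, the methylene carbon C1 of an ethyl group, and the nitrogen N3. N3 keeps one hydrogen and sits on C2, one end of a carbon-carbon double bond. C7, the other end of that double bond, carries one hydrogen and an amino group. There is no ring anywhere in the drawing, and the left side has no formal charges.

The reaction as drawn: `C[CH2:1][C:5](C)(C)[NH:3]/[CH:2]=[CH:7]/N>>C[CH2:1][C@@H:7](N)/[CH:2]=[NH+:3]\[C-:5](C)C`.

Reading the two sides against each other, C5-C1 breaks and C1-C7 forms, so the ethyl group changes its carbon. The atoms between the old and the new site are N3 and C2, which makes the chain C5, N3, C2, C7 the stretch of the molecule to keep in view. C2-C7 drops to a single bond, and C2-N3 rises to a double bond. The two methyl groups stay on C5 and the amino group stays on C7. C7 now holds the ethyl group, the amino group, one hydrogen and C2, and it is drawn as a stereocentre. The right side shows a formal positive charge on N3 and a formal negative charge on C5, and the net charge is still zero.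

Two conventions for everything below. Energies are given in electronic energy at B3LYP-D3(BJ)/def2-SVP in the gas phase, unless something else is named, and a barrier is counted from the minimum at the reactant end of the path. By bond order is meant the Wiberg bond order in the IAO basis, by charge the IAO charge.

Look at C1 and its two partners, C5 and C7. At 1% of the stretch of the path in which the bonds change the electronic energy at B3LYP-D3(BJ)/def2-SVP in the gas phase is 31.3 kcal/mol above the minimum at the reactant end of the path, with C1-C7 at 2.66 Å (bond order 0.03), C5-C1 at 1.81 Å (0.89).

Where does the transition state lie, and how far have the bond changes come there? The transition state lies at 57% of the stretch of the path in which the bonds change, and judged by how far the bond changes have come, the transition state is central.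

How high is that saddle point? The calculation finds a barrier of 66.6 kcal/mol in electronic energy above the minimum at the reactant end of the path at B3LYP-D3(BJ)/def2-SVP in the gas phase, and beside it a barrier of 73.9 kcal/mol in electronic energy above the minimum at the reactant end of the path at ωB97M-V/def2-TZVP//B3LYP-D3(BJ)/def2-SVP in the gas phase.

Along the path the bonds change in one stage.

Now C1 again, with C5 and C7 on either side of it. At 74% of the stretch of the path in which the bonds change the electronic energy at B3LYP-D3(BJ)/def2-SVP in the gas phase is 61.6 kcal/mol above the minimum at the reactant end of the path, with C1-C7 at 2.05 Å (bond order 0.66), C5-C1 at 2.58 Å (0.16).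

What remains? At 74% of that stretch the path is not yet at its end: the energy there lies 32.4 kcal/mol above the minimum at the product end of the path. The step as a whole comes with a reaction energy of 29.2 kcal/mol in electronic energy between the minima at the two ends of the path at B3LYP-D3(BJ)/def2-SVP in the gas phase.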